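`O=[C:6]=[CH:2]C(F)(F)F.CCO[CH:3]=[CH2:9]>>CCO[C@H:3]1[C@H:2](C(F)(F)F)[C:6](=O)[CH2:9]1`

`O=[C:6]=[CH2:2].CCO[CH:3]=[CH2:9]>>CCO[CH:3]1[CH2:2][C:6](=O)[CH2:9]1`

Taken from left to right as drawn, the one reaction is a [2+2] cycloaddition of a ketene with an alkene to a cyclobutanone and so is the other.

One group is changed: where the hydrogen member has a hydrogen on C2, the trifluoromethyl member has a trifluoromethyl group. On the left-hand side of each reaction stand two molecules. One is a ketene, with oxygen on C6 and a double bond between C6 and C2: trifluoromethylketene in the trifluoromethyl member, the parent ketene in the hydrogen member. The other, the same in both members, is ethyl vinyl ether, with its ethoxy group on C3 and a double bond between C3 and the methylene end C9. On the right-hand side stands one molecule, a cyclobutanone with a four-membered ring. Two bonds are new there, C2-C3 and C6-C9. C2-C6 drops to a single bond, and so does C3-C9. The ring runs C2, C3, C9, C6 and back to C2. The changed group sits directly on C2, an atom whose bonds change, on both sides of the reaction: on the left on the ketene carbon doubly bonded to C6, on the right on the ring carbon between C3 and C6.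

Two reaction energies within 1.0 kcal/mol of each other are too close to call; otherwise the more negative one is named as the lower; the level B3LYP-D3(BJ)/def2-SVP and the gas phase are common to the four reaction energies; reactants and products keep the structures optimised at B3LYP-D3(BJ)/def2-SVP, where their harmonic frequencies are computed as well; for both members the reaction energy is taken between the separate, relaxed molecules of the two sides, right-hand side less left-hand side; in the free energies the temperature is 298.15 K and each molecule is an ideal gas at 1 atm; both reactions join two molecules into one; the entropy lost with the free motion of two molecules enters only the free energy, with a plus sign.

For the reaction energy in electronic energy the calculation returns -27.4 kcal/mol for the trifluoromethyl member and -22.8 kcal/mol for the hydrogen member; the two differ by 4.6 kcal/mol, with the trifluoromethyl member the lower.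

In free energy the reaction energy of the trifluoromethyl member is -11.1 kcal/mol and that of the hydrogen member -7.3 kcal/mol; the difference comes to 3.8 kcal/mol, and the lower value belongs to the trifluoromethyl member.

Subtracting the trifluoromethyl member's reaction energy from the hydrogen member's gives the energy of a formal exchange: the hydrogen member's reaction forwards, the trifluoromethyl member's backwards.

The shifts from electronic energy to free energy are +16.3 kcal/mol (the trifluoromethyl member) and +15.5 kcal/mol (the hydrogen member): the difference goes from +4.6 kcal/mol to +3.8 kcal/mol, a change of 0.8 kcal/mol.

For this class the count runs over 45 pairs, which draw on 58 reactions: the median sizes are 17.1 kcal/mol for the shift of a reaction energy and 0.4 kcal/mol for the change of a difference; in eight pairs out of ten the change stays at 0.6 kcal/mol or less; of 39 pairs with a lower member in electronic energy, that member is still the lower in free energy in 38, the other one in none, and the call is too close in 1; this pair was itself counted.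

In the case of one more pair from this class, the difference in free energy can be put equal to the one in electronic energy, a rule that is off by 0.6 kcal/mol or less eight times out of ten; the lower member stays the lower in 38 of 39 pairs that can be ranked; one reaction energy alone shifts by 17.1 kcal/mol in the median, at least double the 0.4 kcal/mol of a difference; the accuracy of the harmonic treatment is not what these counts test.

Held against that rule, this pair's difference changes by 0.8 kcal/mol, outside the rule's 0.6 kcal/mol; the trifluoromethyl member stays the lower member, in electronic energy and in free energy.

How often such an estimate holds was counted on some computed cases of the class; for further cases it may hold less often.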